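In `C[C@@:1]12C[C@H](C(=O)C(F)(F)F)[C@@H:6]([CH:5]=[N:3]1)[N:2]=[N:8]2>>C[C:1]1=[N:3][CH:5]=[CH:6][C@@H](C(=O)C(F)(F)F)C1.[N:2]#[N:8]` the bonds that have to go are C1-N8 and N2-C6, and no bond between atoms not yet joined has to be made.

The step drawn here, read from left to right, is a retro-Diels-Alder loss of dinitrogen from the bicyclic adduct of an azine and an alkene.

What is the molecule that loses these two bonds? The reactant `C[C@@:1]12C[C@H](C(=O)C(F)(F)F)[C@@H:6]([CH:5]=[N:3]1)[N:2]=[N:8]2` has two bridgehead atoms joined by three bridges of two atoms each, so it holds three six-membered rings. C1 and C6 are the bridgeheads. One bridge is N8 and N2, joined by a double bond. The second is N3 and C5, also joined by a double bond. The third is a methylene carbon on the side of C1 and, on the side of C6, the carbon that bears the trifluoroacetyl group.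

What leaves? N8 and N2 go off as `[N:2]#[N:8]`, and N8-N2 ends as the triple bond of that molecule.

What stays behind? The remainder is `C[C:1]1=[N:3][CH:5]=[CH:6][C@@H](C(=O)C(F)(F)F)C1`, a single ring of six atoms. C1-N3 rises to a double bond. C6-C5 rises to a double bond. C5-N3 drops to a single bond. The methylene carbon and the carbon with the trifluoroacetyl group remain in the ring, joined to each other as drawn in the reactant.

What sits at the reacting atoms? C1 carries a methyl group and the methylene carbon. C6 carries a hydrogen and the carbon with the trifluoroacetyl group, which places that group one atom away from C6. C5 carries one hydrogen. N2, N3 and N8 carry no substituent. The two breaking bonds therefore differ at their carbon ends: C1-N8 starts from a carbon with a methyl group, N2-C6 from a carbon with a hydrogen. Both bridgeheads are stereocentres as drawn, and in the ring that remains the one stereocentre is the carbon with the trifluoroacetyl group.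

How far have C1-N8 and N2-C6 come at the saddle point, and where does that place this step among its like?

At B3LYP-D3(BJ)/def2-SVP in the gas phase: electronic energies, counted from the minimum at the reactant end of the path; a bond's progress is the share made of its change in Wiberg bond order between the path's two ends. This step's barrier is 6.7 kcal/mol and its reaction energy -37.6 kcal/mol. The saddle point in numbers: C1-N8 1.79 Å (bond order 0.58) and N2-C6 1.84 Å (bond order 0.58). On the mean the two breaking bonds have come 37% of their way at the saddle point; the 376 steps of its class computed alike show a median of 39%, eight of ten between 36% and 42%: this step lies at the lower edge of that span, within a point of its end. Up to a reaction energy of -35.3 kcal/mol, their median, these steps make up the more downhill half, with saddle points at a median of 38%; the other half at 39%: within a point of each other: in this class the two halves do not part; this step is of the more downhill half. Its class beside two others computed alike, in the order of their median reaction energies; each gives that median and the median of how far the bonds have come at the saddle points: this step's own class, 376 steps: -35.3 kcal/mol, 39%; 37 steps of the kind a [2+2] cycloaddition of two ketenes to a cyclobutane-1,3-dione: -27.5 kcal/mol, 39%; 56 steps of the kind a 1,2-shift of silicon from carbon to oxygen in an acylsilane: +31.7 kcal/mol, 53%. Eight of ten or more of the steps of this step's class keep within 3 points of its median; allow for as much on a next step of the class.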